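As drawn, the reactant `C[C@H](C#N)C[CH2:7][OH:1]` is a primary alcohol. The carbinol carbon C7 carries the hydroxyl oxygen O1, the hydrogen H7 and a methylene group. That methylene group leads to a stereocentre bearing a methyl group and a cyano group, so the cyano group stands two carbons away from C7. The oxygen O1 carries H1. With labels on the reacting atoms the step reads `C[C@H](C#N)C[CH2:7][OH:1]>>C[C@H](C#N)C[CH:7]=[O:1].[H][H]`. The products are the aldehyde `C[C@H](C#N)C[CH:7]=[O:1]` and dihydrogen. Two bonds break, C7-H7 and O1-H1. One bond, H7-H1, forms. The bond C7-O1 rises to a double bond. The reacting atoms C7, H7, H1 and O1 form a ring of four atoms at the transition state.

From the structures alone, the forecaster reasoned that a four-centre elimination should be costly, because both old bonds would have to weaken while the two hydrogens come close. It thought that the pairing of a hydridic hydrogen on carbon with a protonic hydrogen on oxygen would ease the climb somewhat. The forecaster judged the cyano-bearing chain too remote to matter and expected the barrier of a simple primary alcohol. On the sequence, the forecaster argued that the oxygen-hydrogen bond should stretch first, being the more polar one, and that the new bond between the hydrogens would form afterwards. The forecaster assumed a high-lying product pair and therefore expected a late transition state. It pictured a single passage over one transition state, and it expected no intermediate.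

Two conventions come before the numbers. For the energies, unless something else is named, an energy here is an electronic energy at B3LYP-D3(BJ)/def2-SVP in the gas phase, and a barrier is counted from the minimum at the reactant end of the path. For the bonds, bond orders are Wiberg bond orders in the IAO basis.

The path is followed from the reactant end. The thing to look at on the climb is the four-membered ring itself, that is, the two bonds to hydrogen and the gap between H7 and H1. In the calculation, 23% into the stretch of the path in which the bonds change, the electronic energy at B3LYP-D3(BJ)/def2-SVP in the gas phase stands at 71.2 kcal/mol above the minimum at the reactant end of the path; H7-H1 is 1.23 Å long (bond order 0.06), C7-H7 is 1.34 Å long (0.72), O1-H1 is 1.18 Å long (0.53).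

Where does the top of the path lie? As located by the calculation, the transition state comes at 43% of the stretch of the path in which the bonds change. Regarding its position, the blind forecast that the transition state would be late does not hold: judged by how far the bond changes have come, the transition state is central. The height at that place comes out as a barrier of 88.0 kcal/mol in electronic energy above the minimum at the reactant end of the path at B3LYP-D3(BJ)/def2-SVP in the gas phase. A single-point energy on the same geometry yields a barrier of 90.2 kcal/mol in electronic energy above the minimum at the reactant end of the path at ωB97M-V/def2-TZVP//B3LYP-D3(BJ)/def2-SVP in the gas phase. Set against the computed height, the blind forecast of 78.0 kcal/mol for the barrier in electronic energy above the minimum at the reactant end of the path at B3LYP-D3(BJ)/def2-SVP in the gas phase came out 10.0 kcal/mol too low.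

How do the three bonds stand relative to one another at the top? There, O1-H1 is further along than H7-H1 at the transition state, and at the transition state, H7-H1 is less advanced than C7-H7. Over the whole stretch the calculation marks a midpoint for each bond: O1-H1 is half changed at 28% of the stretch of the path in which the bonds change, C7-H7 is half changed at 38% of that stretch, and H7-H1 is half changed at 57% of that stretch. As to the sequence along the path, the blind forecast that O1-H1 would change before H7-H1 along the path has the numbers leaning in its favour: they put O1-H1 ahead, though not by enough on every measure for a firm call.

The forecast that the path would run in one stage holds: the path runs in one stage.

What remains is the product end, where the question is how the dihydrogen stands against the carbon and oxygen atoms it has left. At that end, 100% into the stretch of the path in which the bonds change, the electronic energy at B3LYP-D3(BJ)/def2-SVP in the gas phase stands at 43.8 kcal/mol above the minimum at the reactant end of the path; H7-H1 is 0.76 Å long (bond order 0.88), C7-H7 is 1.97 Å long (0.03), O1-H1 is 1.99 Å long (0.00).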